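`C[C:4]1(C)[S:9][CH:5]=[CH:2][CH:7]=[C:8]1c1cccc(F)c1>>C[C:4](C)=[C:8](c1cccc(F)c1)/[CH:7]=[CH:2]\[CH:5]=[S:9]` and `C[C:4]1(C)[CH:8]=[CH:7][CH:2]=[CH:5][S:9]1>>C[C:4](C)=[CH:8]/[CH:7]=[CH:2]\[CH:5]=[S:9]`.

Taken from left to right as drawn, the one reaction is a six-electron ring opening of a 2H-thiopyran, in which the bond from sulfur to the saturated ring carbon breaks, to an open-chain thiocarbonyl compound with a cis middle double bond and so is the other.

The single change between the two structures is the group on C8: a 3-fluorophenyl group in the 3-fluorophenyl member, a hydrogen atom in the hydrogen member. The left-hand side of each reaction is a six-membered ring of one sulfur atom and five carbon atoms, with two double bonds. Going round this ring from sulfur, the atoms are S9, C5, C2, C7, C8 and C4. C4 is the saturated ring carbon; it carries two methyl groups and is bonded to S9 and C8. The right-hand side is an open chain of the same atoms, with S9 at one end as the sulfur of the thiocarbonyl group and C4, carrying the two methyl groups, at the other. For both members, S9-C4 breaks. S9-C5 rises to a double bond, C4-C8 rises to a double bond and C7-C2 rises to a double bond. C8-C7 drops to a single bond and C2-C5 drops to a single bond. On both sides of each reaction, the changed group stands directly on C8, an atom whose bonds change. On the left-hand side, C8 is next to C4, one end of the bond that breaks. On the right-hand side, C8 is a carbon of the double bond to C4, and three chain atoms, C7, C2 and C5, lie between C8 and S9. The fluorine stands at the meta position of the phenyl ring, outside the atoms whose bonds change.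

Only the medium changes; the reaction energies stay electronic and at B3LYP-D3(BJ)/def2-SVP; right-hand side less left-hand side, taken between the reactant and the product, each at its lowest located minimum: that is either member's reaction energy; reaction energies are ranked with their signs, the more negative being the lower, and not ranked at 1.0 kcal/mol or less apart; the same structures, those optimised in the gas phase, are used in both media.

For the reaction energy in the gas phase the calculation returns 15.7 kcal/mol for the 3-fluorophenyl member and 10.9 kcal/mol for the hydrogen member, so that the hydrogen member lies 4.8 kcal/mol lower.

The reaction energies in a conductor-like polarizable continuum model of acetonitrile are 14.5 kcal/mol (the 3-fluorophenyl member) and 8.2 kcal/mol (the hydrogen member): the hydrogen member is lower in reaction energy by 6.3 kcal/mol.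

Run the hydrogen member's reaction forwards and the 3-fluorophenyl member's backwards, on paper: the energy of that exchange is the hydrogen member's reaction energy less the 3-fluorophenyl member's.

As the medium changes, the 3-fluorophenyl member's reaction energy shifts by -1.2 kcal/mol, the hydrogen member's by -2.7 kcal/mol; with its sign, the difference is -4.8 kcal/mol before and -6.3 kcal/mol after the change, 1.5 kcal/mol apart.

For this class the count runs over 222 pairs, which draw on 205 reactions: the median shift of a reaction energy is 1.5 kcal/mol in size, the median change of a difference 0.6 kcal/mol; eight in ten differences change by 1.3 kcal/mol or less; for the 181 pairs that can be ranked in the gas phase, the ranking in the conductor-like model of acetonitrile is the same in 173, reversed in none and too close to call in 8; this pair was itself counted.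

Given a further pair from this class, take the difference as it stands in the gas phase and use that value in the conductor-like model of acetonitrile: eight pairs out of ten stay within 1.3 kcal/mol; the lower member stays the lower in 173 of 181 pairs that can be ranked; one reaction energy alone shifts by 1.5 kcal/mol in the median, at least double the 0.6 kcal/mol of a difference; what is measured is the change of medium, not the error of the continuum model.

Carried over unchanged, this pair's difference would be off by 1.5 kcal/mol, outside the 1.3 kcal/mol allowed; the ranking is the same both times: the hydrogen member lies lower in the gas phase and in the conductor-like model of acetonitrile.

How often such an estimate holds was counted on some computed cases of the class; for further cases it may hold less often.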